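The question is which bonds are made and broken in `C[C:5]1=[C:9](C=O)[C@H:3]2[C:10](C(F)(F)F)=[CH:7][C@@H:8]1[C:11](=O)[O:4]2>>O=[C:11]=[O:4].C[c:5]1[cH:8][cH:7][c:10](C(F)(F)F)[cH:3][c:9]1C=O`, and what stands on each side of the arrow.

The bonds to break are C8-C11 and C3-O4. As drawn, from left to right, this step is a retro-Diels-Alder loss of carbon dioxide from the bicyclic adduct of a 2-pyrone and an alkyne. No new connection is made: every pair of atoms bonded on the right is already bonded on the left, and among those pairs only the bond type changes.

The left side is a single molecule with two bridgeheads, C3 and C8, each bearing one hydrogen. Three bridges of two atoms join them. One is C9 and C5, doubly bonded to each other, with C9 on C3 and C5 on C8. The second is C10 and C7, also doubly bonded, with C10 on C3 and C7 on C8. The third is the lactone bridge, with O4 on C3 and the carbonyl carbon C11 on C8. C5 carries a methyl group, C9 a formyl group, C10 a trifluoromethyl group and C7 a hydrogen.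

The right side holds two molecules. One is carbon dioxide, made of C11, its carbonyl oxygen and O4; O4-C11 rises to a double bond. The other is a substituted benzaldehyde, whose benzene ring consists of C3, C9, C5, C8, C7 and C10. In that ring C8-C7, C8-C5, C10-C3 and C3-C9 gain double-bond character. C5-C9 and C7-C10, the two double bonds of the left side, are ring bonds of the benzene ring on the right.

One set of geometries, optimised at B3LYP-D3(BJ)/def2-SVP, serves both levels; electronic energies in the gas phase are used throughout; by reaction energy is meant the difference between the separate, relaxed molecules of the two sides. For this step the calculation gives a reaction energy of -51.1 kcal/mol at B3LYP/def2-SVP and of -45.5 kcal/mol at B3LYP-D3(BJ)/def2-SVP: a shift of +5.6 kcal/mol. Among the 367 steps counted for this class, the shift has its median at +5.7 kcal/mol; +5.4 kcal/mol to +6.4 kcal/mol holds eight of ten; among those counted, this step lies inside that span. For a further step in this class, add 5.7 kcal/mol to the value at B3LYP/def2-SVP, and the result estimates its reaction energy at B3LYP-D3(BJ)/def2-SVP, with a margin of 0.7 kcal/mol (how far the span above reaches from its median); such a margin covers the move from one level to the other and says nothing of the error left at the second. For this step the rule yields -51.1 kcal/mol plus 5.7 kcal/mol, that is -45.4 kcal/mol; the calculation at B3LYP-D3(BJ)/def2-SVP has -45.5 kcal/mol; 0.1 kcal/mol apart, inside the margin.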